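`FC(F)(F)[C:3]#[CH:7].Cl[B:5](Cl)[Cl:9]`

Note to self: read the drawing before anything else. A trifluoromethyl group sits on C3, one hydrogen sits on C7, and three chlorines sit on B5, Cl9 among them: `FC(F)(F)[C:3]#[CH:7].Cl[B:5](Cl)[Cl:9]>>FC(F)(F)/[C:3](=[CH:7]/[Cl:9])[B:5](Cl)Cl`. As drawn, from left to right, this step is a haloboration of an alkyne, boron and the halogen adding to one side over four centres.

The left side has two separate molecules. One is a terminal alkyne, with C3 and C7 joined by a triple bond and the hydrogen at the open end. The other is boron trichloride, where B5 has only its three chlorines as partners. The right side is a single molecule, an alkene that holds a dichloroboryl group at C3 and a chlorine at C7. Two bonds are new on the product side: C3-B5 and C7-Cl9. One bond is gone: B5-Cl9, as Cl9 passes from B5 to C7. C3 and C7 are joined by a double bond in the product. Its C3 end has the trifluoromethyl group and B5 as substituents; its C7 end has Cl9 and the hydrogen. B5 is bonded to C3 and two chlorines. Across the double bond as drawn, the trifluoromethyl group and Cl9 stand trans, and B5 and Cl9 stand cis.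

Only the level of the energy changes: the geometries are those of B3LYP-D3(BJ)/def2-SVP; by reaction energy is meant the difference between the separate, relaxed molecules of the two sides; electronic energies in the gas phase are used throughout. For this step the calculation gives a reaction energy of -21.4 kcal/mol at M06-2X/def2-TZVP and of -22.1 kcal/mol at ωB97M-V/def2-TZVP: the reaction energy shifts by -0.7 kcal/mol. Within the class, over 62 counted steps, the median shift is -1.2 kcal/mol and eight of ten fall between -1.7 kcal/mol and -0.5 kcal/mol; among those counted, this step lies inside that span. Given a further step of the class, the class's rule gives its reaction energy at ωB97M-V/def2-TZVP as the one at M06-2X/def2-TZVP less 1.2 kcal/mol, with a margin of 0.7 kcal/mol, as far as that span reaches from the median; the margin tells how well the one level can stand in for the other in this class, not how accurate either is. On this step: -21.4 kcal/mol less 1.2 kcal/mol gives -22.6 kcal/mol, where ωB97M-V/def2-TZVP gives -22.1 kcal/mol; 0.5 kcal/mol apart, inside the margin.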